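Which bonds have to be made and broken in `C=CC[N+:6](=[CH2:2])[O-:9].Br[C:4]#[CH:8]>>C=CC[N:6]1[CH2:2][CH:8]=[C:4](Br)[O:9]1`, and what does the barrier of this step come to?

The step drawn here, read from left to right, is a 1,3-dipolar cycloaddition of a nitrone to an alkyne.

Two bonds have to be made: C2-C8 and O9-C4. Neither exists in the drawn starting molecules, and each joins an atom of one molecule to an atom of the other. Let us take the molecules in turn, so that you can see what those atoms carry. The nitrone `C=CC[N+:6](=[CH2:2])[O-:9]` has its centre at N6. That nitrogen carries the formal positive charge and has three neighbours: the methylene carbon C2, joined by a double bond; the oxygen O9, joined by a single bond and carrying the formal negative charge; and the allyl group, joined through its methylene carbon. C2 bears two hydrogens and nothing else. The alkyne `Br[C:4]#[CH:8]` has two carbons, joined by a triple bond: C4 bears the bromine and C8 bears one hydrogen. So the drawing pairs C2 with the hydrogen-bearing carbon C8, and O9 with the bromine-bearing carbon C4. No drawn bond breaks outright. Two drawn bonds change their order: C2-N6 drops to a single bond, and C8-C4 passes from the triple bond of the alkyne to a double bond. The carbon-carbon double bond of the allyl group stands unchanged on both sides of the arrow. What is new in the product `C=CC[N:6]1[CH2:2][CH:8]=[C:4](Br)[O:9]1` is a ring of five atoms, closed by C2-C8 and O9-C4, with N6 and O9 uncharged: C2 is now a ring methylene, C8 keeps its hydrogen, C4 keeps its bromine, and the allyl group stays on N6.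

On geometries from B3LYP-D3(BJ)/def2-SVP throughout: electronic energies in the gas phase, with barriers from the separated molecules. This step's barrier is 7.1 kcal/mol at B3LYP-D3(BJ)/def2-SVP and 11.3 kcal/mol at ωB97M-V/def2-TZVP: it moves by +4.2 kcal/mol. Over 194 steps of the class, computed alike, that change has a median of +4.8 kcal/mol; its middle eight tenths run from +3.5 kcal/mol to +5.6 kcal/mol: this step lies inside that span. For a next step of this class computed alike: add the class's median to the barrier at B3LYP-D3(BJ)/def2-SVP and allow for 1.3 kcal/mol: so near the sum came to the barrier at ωB97M-V/def2-TZVP in eight of ten or more of these steps. For this step the sum is 11.9 kcal/mol and the barrier at ωB97M-V/def2-TZVP 11.3 kcal/mol: 0.6 kcal/mol apart, within the allowance.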